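A: Start from the reactant, `CNC(=O)[C:8]([N:2](C)[CH2:5][CH:1]=[CH2:4])=[CH2:6]`. N2 carries a methyl group, the allyl chain through C5, and the alkene carbon C8. C8 also holds the methylamide carbonyl and is doubly bonded to the methylene end C6.
B: And the allyl chain runs from C5 to C1 to the terminal C4. What has to change to reach `CNC(=O)/[C:8](=[N:2]\C)[CH2:6][CH2:4][CH:1]=[CH2:5]`?
A: C6-C4 forms and N2-C5 breaks. C8-N2 rises to a double bond, and so does C5-C1. C6-C8 drops to a single bond, and C1-C4 drops to a single bond.
B: Six atoms, then: C6, C8, N2, C5, C1, C4. What shape do they take at the saddle point?
A: There the reacting atoms form a ring of six atoms, a boat. The saddle point and the minima on both sides were optimised at B3LYP-D3(BJ)/def2-SVP; every other level is a single point on those geometries.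
B: How high is the barrier, and how much does the number depend on the level that is named with it?
A: A convention before any energy: unless something else is named, an energy here is an electronic energy at B3LYP-D3(BJ)/def2-SVP in the gas phase, and a barrier is counted from the reactant at its lowest located minimum.
B: Then the barriers, level by level.
A: For this saddle point, with the saddle point and the minima on both sides kept as optimised at B3LYP-D3(BJ)/def2-SVP, the barrier in electronic energy above the reactant at its lowest located minimum in the gas phase comes to 38.4 kcal/mol at B3LYP-D3(BJ)/def2-SVP, 37.8 kcal/mol at B3LYP/6-31G(d), 39.6 kcal/mol at B3LYP/def2-SVP, 36.6 kcal/mol at B3LYP-D3(BJ)/6-31G(d), 43.0 kcal/mol at M06-2X/6-31G(d) and 43.7 kcal/mol at ωB97X-D/6-311+G(d,p).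
B: And the reaction energy at the level of the geometry?
A: The calculation finds a reaction energy in electronic energy between the separate, relaxed molecules of the two sides at B3LYP-D3(BJ)/def2-SVP in the gas phase that comes to -3.1 kcal/mol.
B: Now the shifts, in the same order of levels. What comes of the other basis set without the dispersion term?
A: Set against B3LYP-D3(BJ)/def2-SVP, B3LYP/6-31G(d)//B3LYP-D3(BJ)/def2-SVP moves the barrier, counted from the reactant at its lowest located minimum, by 0.6 kcal/mol, which counts as about the same, both in electronic energy in the gas phase.
B: And with the basis set of the geometry kept?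
A: Set against B3LYP-D3(BJ)/def2-SVP, B3LYP/def2-SVP//B3LYP-D3(BJ)/def2-SVP raises the barrier, counted from the reactant at its lowest located minimum, by 1.2 kcal/mol, both in electronic energy in the gas phase.
B: With the dispersion term back in?
A: Set against B3LYP-D3(BJ)/def2-SVP, B3LYP-D3(BJ)/6-31G(d)//B3LYP-D3(BJ)/def2-SVP lowers the barrier, counted from the reactant at its lowest located minimum, by 1.8 kcal/mol, both in electronic energy in the gas phase.
B: That leaves two levels of another name.
A: For one of them, set against B3LYP-D3(BJ)/def2-SVP, M06-2X/6-31G(d)//B3LYP-D3(BJ)/def2-SVP raises the barrier, counted from the reactant at its lowest located minimum, by 4.6 kcal/mol, both in electronic energy in the gas phase.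
B: And the remaining one?
A: Set against B3LYP-D3(BJ)/def2-SVP, ωB97X-D/6-311+G(d,p)//B3LYP-D3(BJ)/def2-SVP raises the barrier, counted from the reactant at its lowest located minimum, by 5.3 kcal/mol, both in electronic energy in the gas phase.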